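`FC(F)(F)c1ccc([CH2:7]/[CH:1]=[CH:3]\[CH:6]=[CH:4]/[CH:5]=[CH2:8])cc1>>FC(F)(F)c1ccc(/[CH:7]=[CH:1]/[CH:3]=[CH:6]\[CH:4]=[CH:5]/[CH3:8])cc1`

`C1CC([CH2:7]/[CH:1]=[CH:3]\[CH:6]=[CH:4]/[CH:5]=[CH2:8])C1>>C1CC(/[CH:7]=[CH:1]/[CH:3]=[CH:6]\[CH:4]=[CH:5]/[CH3:8])C1`

Read from left to right, both reactions drawn here are of one class: each is a [1,7]-sigmatropic hydrogen shift.

Same in both: an open chain of seven carbons, running C7, C1, C3, C6, C4, C5, C8 as drawn, with double bonds between C1 and C3, between C6 and C4, and between C5 and C8. C8 is the methylene end of the chain. C7, at the other end, is a saturated carbon carrying two hydrogens, one of them named H7, plus one substituent.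

The bonds to hydrogen: H7-C8 forms and H7-C7 breaks, at opposite ends of the chain. Along the chain, C7-C1 rises to a double bond, C3-C6 rises to a double bond and C4-C5 rises to a double bond. C1-C3 drops to a single bond, C6-C4 drops to a single bond and C5-C8 drops to a single bond.

The one change between the two is the substituent on C7, an atom that loses a bond to hydrogen, so the varied group sits directly on a reacting atom. The 4-(trifluoromethyl)phenyl member has a benzene ring there, bound through one ring carbon, with the trifluoromethyl group para to that carbon. The cyclobutyl member has a saturated ring there, also bound through one ring carbon. The benzene ring has six carbons, the cyclobutyl ring four.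

Each product is again a triene on the same seven chain carbons: C8 is now a methyl carbon bearing the former H7, and C7 is a double-bond carbon holding the varied group and one hydrogen.

Every barrier below is an electronic energy at B3LYP-D3(BJ)/def2-SVP; two barriers that lie 1.0 kcal/mol or less apart count as too close to call; the two barriers have one kind of zero: the reactant at its lowest located minimum; both media are asked on one set of geometries, optimised in the gas phase.

In the gas phase the calculation gives 18.1 kcal/mol for the 4-(trifluoromethyl)phenyl member and 20.7 kcal/mol for the cyclobutyl member, a gap of 2.6 kcal/mol with the 4-(trifluoromethyl)phenyl member as the lower.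

In a conductor-like polarizable continuum model of toluene the barrier is 18.5 kcal/mol for the 4-(trifluoromethyl)phenyl member and 21.1 kcal/mol for the cyclobutyl member, a gap of 2.6 kcal/mol with the 4-(trifluoromethyl)phenyl member as the lower.

From the gas phase to the conductor-like model of toluene the 4-(trifluoromethyl)phenyl member's barrier moves by +0.4 kcal/mol and the cyclobutyl member's by +0.4 kcal/mol: taken as the cyclobutyl member's barrier less the 4-(trifluoromethyl)phenyl member's, the gap is +2.6 kcal/mol before the change and after, no move to the tenth.

With 164 pairs of 66 reactions of this class counted, by size, the median move is 0.3 kcal/mol for a barrier and 0.1 kcal/mol for a gap, and eight gaps of ten move by 0.3 kcal/mol or less; among the 102 pairs with a called gap in the gas phase the order is the same in the conductor-like model of toluene for 98, the other way round for none and too close to call for 4; this pair is one of those counted.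

When a further pair of the class is taken up, carry the gap over from the gas phase to the conductor-like model of toluene unchanged and allow 0.3 kcal/mol, which covers eight cases of ten; a barrier by itself moves by 0.3 kcal/mol in the median, at least twice as far as a gap (0.1 kcal/mol); the 0.3 kcal/mol comes from the spread of the gaps' moves and holds nothing of the error of the continuum model.

With 0.0 kcal/mol, the move of this pair's gap lies within the 0.3 kcal/mol that eight of ten keep; the 4-(trifluoromethyl)phenyl member has the lower barrier in the gas phase and in the conductor-like model of toluene alike: the order holds.

How often such an estimate holds was counted on some computed cases of the class; for further cases it may hold less often.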